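Which bonds have to change in `COC(=O)[C:3]1(C(=O)OC)[CH2:1][N:8]1c1cccc(Cl)c1>>COC(=O)[C-:3](C(=O)OC)[N+:8](c1cccc(Cl)c1)=[CH2:1]`? C3-C1 breaks and N8-C1 rises to a double bond. On the left, C3, C1 and N8 close a three-membered ring, with two ester groups on C3 and a chlorophenyl ring on N8. On the right the ring is open, C3 bears a formal negative charge and N8 a formal positive one. The step drawn here, read from left to right, is a ring opening of an aziridine to an azomethine ylide.

Before any number comes in, a sceptic wants its origin: at which level was the geometry found? The saddle point and the minima on both sides were optimised at B3LYP-D3(BJ)/def2-SVP, and every other level here is a single point on those geometries. The level is B3LYP-D3(BJ)/def2-SVP in the gas phase and the energies are given in electronic energy, unless something else is named; a barrier is counted from the reactant at its lowest located minimum.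

How high is the barrier at the geometry's own level? The calculation gives a 28.9 kcal/mol barrier in electronic energy above the reactant at its lowest located minimum at B3LYP-D3(BJ)/def2-SVP in the gas phase. What separates the two ends of the step? Its companion number is a 7.1 kcal/mol reaction energy in electronic energy between the separate, relaxed molecules of the two sides at B3LYP-D3(BJ)/def2-SVP in the gas phase. Does that barrier belong to the step, or to this one level? How far does it differ from level to level?

Begin with the basis set alone, and ask what B3LYP-D3(BJ)/def2-TZVP reports. The calculation finds a 28.6 kcal/mol barrier in electronic energy above the reactant at its lowest located minimum at B3LYP-D3(BJ)/def2-TZVP//B3LYP-D3(BJ)/def2-SVP in the gas phase. Beside it stands a 6.0 kcal/mol reaction energy in electronic energy between the separate, relaxed molecules of the two sides at B3LYP-D3(BJ)/def2-TZVP//B3LYP-D3(BJ)/def2-SVP in the gas phase. In electronic energy in the gas phase, the change from B3LYP-D3(BJ)/def2-SVP to B3LYP-D3(BJ)/def2-TZVP//B3LYP-D3(BJ)/def2-SVP moves the barrier, counted from the reactant at its lowest located minimum, by 0.3 kcal/mol, which counts as about the same.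

What happens when the basis set stays as it was and the name of the method changes, as in PBE0-D3(BJ)/def2-SVP? This single point returns a 32.4 kcal/mol barrier in electronic energy above the reactant at its lowest located minimum at PBE0-D3(BJ)/def2-SVP//B3LYP-D3(BJ)/def2-SVP in the gas phase. Paired with it is an 11.7 kcal/mol reaction energy in electronic energy between the separate, relaxed molecules of the two sides at PBE0-D3(BJ)/def2-SVP//B3LYP-D3(BJ)/def2-SVP in the gas phase. In electronic energy in the gas phase, the change from B3LYP-D3(BJ)/def2-SVP to PBE0-D3(BJ)/def2-SVP//B3LYP-D3(BJ)/def2-SVP raises the barrier, counted from the reactant at its lowest located minimum, by 3.5 kcal/mol.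

Now a level that differs in both method and basis set: what does M06-2X/6-31G(d) say? Its answer is a 36.4 kcal/mol barrier in electronic energy above the reactant at its lowest located minimum at M06-2X/6-31G(d)//B3LYP-D3(BJ)/def2-SVP in the gas phase. For the two ends of the step there is a 14.7 kcal/mol reaction energy in electronic energy between the separate, relaxed molecules of the two sides at M06-2X/6-31G(d)//B3LYP-D3(BJ)/def2-SVP in the gas phase. In electronic energy in the gas phase, the change from B3LYP-D3(BJ)/def2-SVP to M06-2X/6-31G(d)//B3LYP-D3(BJ)/def2-SVP raises the barrier, counted from the reactant at its lowest located minimum, by 7.5 kcal/mol.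

Two levels remain, both with the triple-zeta basis set in their names. What of ωB97X-D/def2-TZVP? The step comes out with a 34.4 kcal/mol barrier in electronic energy above the reactant at its lowest located minimum at ωB97X-D/def2-TZVP//B3LYP-D3(BJ)/def2-SVP in the gas phase. Its counterpart for the two ends is a 13.0 kcal/mol reaction energy in electronic energy between the separate, relaxed molecules of the two sides at ωB97X-D/def2-TZVP//B3LYP-D3(BJ)/def2-SVP in the gas phase. In electronic energy in the gas phase, the change from B3LYP-D3(BJ)/def2-SVP to ωB97X-D/def2-TZVP//B3LYP-D3(BJ)/def2-SVP raises the barrier, counted from the reactant at its lowest located minimum, by 5.4 kcal/mol.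

And ωB97M-V/def2-TZVP, the last one to ask? Here the calculation arrives at a 35.2 kcal/mol barrier in electronic energy above the reactant at its lowest located minimum at ωB97M-V/def2-TZVP//B3LYP-D3(BJ)/def2-SVP in the gas phase. With it goes a 13.2 kcal/mol reaction energy in electronic energy between the separate, relaxed molecules of the two sides at ωB97M-V/def2-TZVP//B3LYP-D3(BJ)/def2-SVP in the gas phase. In electronic energy in the gas phase, the change from B3LYP-D3(BJ)/def2-SVP to ωB97M-V/def2-TZVP//B3LYP-D3(BJ)/def2-SVP raises the barrier, counted from the reactant at its lowest located minimum, by 6.3 kcal/mol.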